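Here is the step for today: `N#C/[CH:7]=[CH:9]/[CH:3]=[CH2:2].CN(C)C(=O)[C:1]#[CH:8]>>CN(C)C(=O)[C:1]1=[CH:8][C@@H:7](C#N)[CH:9]=[CH:3][CH2:2]1`. The step drawn here, read from left to right, is a Diels-Alder reaction with an alkyne as the dienophile. Turning an acyl group about its bond to the alkyne carbon can give more than one saddle point, and only one of them is given here, so its barrier is not shown to be the lowest; a check of eight reactions of amide, aldehyde, trifluoromethyl ketone and diester alkynes (b3lyp-d3bj with def2-svp, up to five starts each) found two to four, the two lowest about the same in height on six, close on two.

Start with the bonds you have to make: C2-C1 forms and C7-C8 forms. And which have to break? No pair of bonded atoms comes apart; only bond orders change. C2-C3 drops to a single bond, C9-C7 drops to a single bond, and C3-C9 rises to a double bond. C1-C8 is a triple bond on the left and a double bond on the right.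

What are the molecules? On the left you have the diene `[CH2:2]=[CH:3]/[CH:9]=[CH:7]/C#N`, whose four-carbon chain runs C2, C3, C9, C7, and the alkyne `[CH:8]#[C:1]C(=O)N(C)C`, with C1 and C8 as its two alkyne carbons. On the right you have one molecule, `CN(C)C(=O)[C:1]1=[CH:8][C@@H:7](C#N)[CH:9]=[CH:3][CH2:2]1`, a six-membered carbon ring whose two double bonds are set apart by C2 and C7.

What sits at the reacting atoms? C2 carries two hydrogens, and C7 carries one hydrogen and the cyano group. C1 carries the dimethylamide group, and C8 carries one hydrogen. In the product, C7 has four different groups and is drawn as a stereocentre.

By reaction energy is meant the difference between the separate, relaxed molecules of the two sides; the energies are electronic, in the gas phase; the geometries come from B3LYP-D3(BJ)/def2-SVP and stay the same at both levels. For this step the calculation gives a reaction energy of -52.5 kcal/mol at B3LYP/def2-SVP and of -61.0 kcal/mol at B3LYP-D3(BJ)/def2-SVP, a shift of -8.5 kcal/mol. Among the 393 steps counted for this class, shifts run from -11.8 kcal/mol to -7.0 kcal/mol in eight cases of ten, with a median of -9.3 kcal/mol; this step is among those counted and lies inside that span. As to a further step of the class, the class's rule gives that step's reaction energy at B3LYP-D3(BJ)/def2-SVP as the one at B3LYP/def2-SVP less 9.3 kcal/mol, allowing 2.5 kcal/mol, as far as that span reaches from the median; the margin tells how well the one level can stand in for the other in this class, not how accurate either is. This step by the rule: -52.5 kcal/mol less 9.3 kcal/mol comes to -61.8 kcal/mol, where B3LYP-D3(BJ)/def2-SVP gives -61.0 kcal/mol; the two values lie 0.8 kcal/mol apart, inside the margin; the rule aside, 8.5 kcal/mol separates the value at B3LYP/def2-SVP from the value at B3LYP-D3(BJ)/def2-SVP.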